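`O=[c:2]1[o:5][c:9](-c2ccc(-c3cccc(F)c3)s2)[n:6][s:8]1`

C9-O5 and S8-C2 are the two bonds that must break in `O=[c:2]1[o:5][c:9](-c2ccc(-c3cccc(F)c3)s2)[n:6][s:8]1>>O=[C:2]=[O:5].Fc1cccc(-c2ccc([C:9]#[N+:6][S-:8])s2)c1`. Check the drawing atom by atom, and trust nothing else yet. In `O=[c:2]1[o:5][c:9](-c2ccc(-c3cccc(F)c3)s2)[n:6][s:8]1` the ring has five members: C2, O5, C9, N6 and S8. C2 carries the oxygen outside the ring and is joined to O5 and S8. C9 is joined to O5 and N6, and it bears the thiophene ring with its fluorophenyl group. Cut C9-O5 and S8-C2, and the ring parts into two fragments: C2 leaves with O5 and its outer oxygen as `O=[C:2]=[O:5]`, while C9, N6 and S8 stay in the chain of `Fc1cccc(-c2ccc([C:9]#[N+:6][S-:8])s2)c1`. S8 keeps its link to N6, and N6 keeps its link to C9. On the right C2-O5 is drawn double and C9-N6 triple. Count again: two bonds break, and the drawing marks none that forms.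

As drawn, from left to right, this step is a loss of carbon dioxide from a 1,3,4-oxathiazol-2-one to a nitrile sulfide.

A careful reader now asks what each cut costs and when it comes. The drawing is silent on both, and for those the calculation has to speak. Unless something else is named, an energy here is an electronic energy at B3LYP-D3(BJ)/def2-SVP in the gas phase, and a barrier is counted from the minimum at the reactant end of the path. The charges are IAO charges and the bond orders are of Wiberg's kind, in the IAO basis.

Watch C9, O5, S8 and C2 on the climb: at 27% of the stretch of the path in which the bonds change the electronic energy at B3LYP-D3(BJ)/def2-SVP in the gas phase is 26.1 kcal/mol above the minimum at the reactant end of the path, with C9-O5 at 1.77 Å (bond order 0.62), S8-C2 at 2.02 Å (0.77).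

Where does the transition state lie? The transition state comes at 49% of the stretch of the path in which the bonds change. How high is the barrier there? The calculation gives a barrier in electronic energy above the minimum at the reactant end of the path at B3LYP-D3(BJ)/def2-SVP in the gas phase that comes to 34.0 kcal/mol. Beside it stands a barrier in electronic energy above the minimum at the reactant end of the path at ωB97M-V/def2-TZVP//B3LYP-D3(BJ)/def2-SVP in the gas phase that comes to 42.2 kcal/mol.

Do C9-O5 and S8-C2 change together, or one after the other? Along the path C9-O5 changes before S8-C2. C9-O5 reaches half of its change at 33% of the stretch of the path in which the bonds change, and S8-C2 reaches half of its change at 49% of that stretch. Along the path the bonds change in one stage.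

At the saddle point, which of the two has come further? At the transition state, S8-C2 is less advanced than C9-O5. How far along is the transition state, then? Judged by how far the bond changes have come at the transition state, 62% on average (under 40% early, over 60% late), the transition state is late; the per cent of the stretch says where it lies on the way, which is another measure.

What remains of C9-O5 and S8-C2 beyond the saddle point? At 97% of the stretch of the path in which the bonds change the electronic energy at B3LYP-D3(BJ)/def2-SVP in the gas phase is 19.8 kcal/mol above the minimum at the reactant end of the path, with C9-O5 at 2.46 Å (bond order 0.02), S8-C2 at 2.69 Å (0.11).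

The point at 97% of that stretch is not the path's end: its energy stands 12.1 kcal/mol above the minimum at the product end of the path. For the step as a whole, the calculation has a reaction energy of 7.7 kcal/mol in electronic energy between the minima at the two ends of the path at B3LYP-D3(BJ)/def2-SVP in the gas phase. This step's reaction energy is better taken from ωB97M-V/def2-TZVP, which on the same geometries gives +17.9 kcal/mol.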